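I start with what is drawn. The reactant is `[CH2:6]=[C:12]([C:9](N)=[O:4])[CH:5]([CH3:10])[NH2:2]`. C5 carries a methyl group, an amino group and a hydrogen. Next to C5 stands a carbon with a methylene end and an amide group. I call the amide carbon C9, its oxygen O4 and the amine nitrogen N2. I see two channels to weigh.

I take channel 2 at once: `C=C([C:9](N)=[O:4])[CH:5](C)[NH2:2]>>[H]/[N:2]=[C:5](\C)C(=C)[CH:9](N)[OH:4]`. C9-H5 and O4-H2 form. C5-H5 and N2-H2 break. C5-N2 rises to a double bond and C9-O4 drops to a single bond. That gives two bonds formed and two broken. At the transition state the reacting atoms form a ring of six atoms.

Channel 1 is `NC(=O)[C:12](=[CH2:6])[CH:5](N)[CH3:10]>>NC(=O)[C:12]1([CH3:10])[CH2:6][CH:5]1N`. Its labels need care. C12 is the alkene carbon with the amide group, C6 is its methylene end, and C10 is the methyl carbon on C5. C5-C6 forms, C10-C12 forms, C5-C10 breaks, and C12-C6 drops to a single bond. The product holds a three-membered ring of C5, C6 and C12. At the transition state the reacting atoms form a ring of four atoms.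

What would one expect from these structures alone? The forecaster reasoned that the migrating methyl would have no lone pair or pi system to steady a bridge. The forecaster thought that a methyl shift onto the internal alkene carbon would be one of the most costly reorganisations of a closed-shell molecule. It argued that the ringed product would offer little pull on the barrier. For channel 2, the forecaster reasoned that hydrogen would bridge far more readily than carbon. It expected the amide carbonyl to be a good acceptor for both hydrogens. It also expected the six-atom arrangement to be comfortable. The forecaster expected that channel 2 would have the lower barrier.

Now the energies. What follows is electronic energy at B3LYP-D3/TZVP in the gas phase wherever nothing else is named, with each barrier counted from the reactant as the data set optimised it on its own. The energies are the RGD1 data set's own, at B3LYP-D3/TZVP; the set assigned each saddle point to its reaction with a trained classifier and reports no path followed from any of them at a DFT level; bond orders and charges are ours, at B3LYP-D3(BJ)/def2-SVP on the data set's geometries. The blind forecast that channel 2 would have the lower barrier does not hold: the barrier in electronic energy at B3LYP-D3/TZVP in the gas phase (above the reactant as the data set optimised it on its own) on channel 1, 71.8 kcal/mol, and that on channel 2, 71.2 kcal/mol, are about the same.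

I turn to the geometry of each saddle point. Bond orders are Wiberg bond orders in the IAO basis, at B3LYP-D3(BJ)/def2-SVP on the data set's geometries. In the six-atom ring I find C9-H5 at 1.50 Å and O4-H2 at 1.70 Å and C5-H5 at 1.94 Å and N2-H2 at 1.05 Å at the transition state of channel 2. How far have these bonds come? On average the four forming and breaking bonds stand at 40% of their change in bond order.

Now the four-atom ring. The calculation has C5-C6 at 2.49 Å and C10-C12 at 1.81 Å and C5-C10 at 2.15 Å at the transition state of channel 1. I ask the same question here. On average the three forming and breaking bonds stand at 50% of their change in bond order.

Back to the two barriers, side by side. The barrier in electronic energy at B3LYP-D3/TZVP in the gas phase (above the reactant as the data set optimised it on its own) of channel 2 and that of channel 1 lie 0.6 kcal/mol apart, which counts as about the same. No winner is named among these channels: the data set holds further channels from this reactant that are not told here.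

What sets the two saddle points apart? I begin with their position. The transition state of channel 2 is early, and the transition state of channel 1 is central. I take the balance among the bonds next. The synchronicity at the transition state of channel 2, 0.60, is smaller than that at the transition state of channel 1, 0.67.

Now I rank the bonds inside channel 2. C5-H5 is further along than C9-H5 at the transition state of channel 2. C9-H5 is further along than O4-H2 at the transition state of channel 2, and C9-H5 is further along than N2-H2 at the transition state of channel 2. For the two bonds to H2: at the transition state of channel 2, N2-H2 and O4-H2 are about equally far along.

I do the same in channel 1. C10-C12 is further along than C5-C6 at the transition state of channel 1, and at the transition state of channel 1, C5-C6 is less advanced than C5-C10.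

I finish on the two products. The reaction energy in electronic energy at B3LYP-D3/TZVP in the gas phase (between the molecules of the two sides, each as the data set optimised it on its own) on channel 2, 21.6 kcal/mol, is higher than that on channel 1, 6.1 kcal/mol.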